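Student: A paper quotes one barrier for this cycloaddition, so how high is that barrier once the level of theory is changed?

Tutor: Let us begin with the two molecules as drawn. The diene is `CC(=O)O/[CH:8]=[CH:1]/[CH:5]=[CH:3]/C`. Its chain of four reacting carbons runs C8, C1, C5, C3. An acetoxy group sits on C8 through its oxygen, and a methyl group sits on C3. The other molecule is `O=C(C(F)(F)F)[CH:9]=[CH2:6]`. Its alkene is C9-C6. C9 carries a ketone carbonyl whose other side holds a trifluoromethyl group, and C6 is a plain methylene end.

Now read the product, `CC(=O)O[C@@H:8]1[CH:1]=[CH:5][C@H:3](C)[C@H:9](C(=O)C(F)(F)F)[CH2:6]1`. Two bonds form: C3-C9 is a new bond and C8-C6 is a new bond. So the methyl-bearing carbon joins the carbon next to the ketone, and the acetoxy-bearing carbon joins the methylene end. C3-C5 drops to a single bond, C1-C8 drops to a single bond, and C9-C6 drops to a single bond. C5-C1 rises to a double bond. The product as drawn is a cyclohexene with three stereocentres, at C8, C3 and C9.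

At the saddle point the reacting atoms form a ring of six atoms, with the diene s-cis and the approach endo. All geometries were optimised at B3LYP-D3(BJ)/def2-SVP in the gas phase; every other level is a single point on those geometries.

Before any energy, one convention: unless something else is named, an energy here is an electronic energy at B3LYP-D3(BJ)/def2-SVP in the gas phase, and a barrier is counted from the separated molecules.

What does the geometry's own level give for the climb? The answer is a 3.1 kcal/mol barrier in electronic energy above the separated molecules at B3LYP-D3(BJ)/def2-SVP in the gas phase. What does the whole reaction give back? The calculation finds a reaction energy in electronic energy between the separate, relaxed molecules of the two sides at B3LYP-D3(BJ)/def2-SVP in the gas phase that comes to -43.6 kcal/mol.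

Now your question proper: what do the other levels say on these same structures? Take the pair that carries one name, with one basis set after the other. The single points yield a 6.2 kcal/mol barrier in electronic energy above the separated molecules at M06-2X/6-31G(d)//B3LYP-D3(BJ)/def2-SVP in the gas phase, and going from B3LYP-D3(BJ)/def2-SVP to M06-2X/6-31G(d)//B3LYP-D3(BJ)/def2-SVP, in electronic energy in the gas phase, raises the barrier, counted from the separated molecules, by 3.1 kcal/mol. With the second basis set we have a 10.2 kcal/mol barrier in electronic energy above the separated molecules at M06-2X/def2-TZVP//B3LYP-D3(BJ)/def2-SVP in the gas phase. Against the starting level, going from B3LYP-D3(BJ)/def2-SVP to M06-2X/def2-TZVP//B3LYP-D3(BJ)/def2-SVP, in electronic energy in the gas phase, raises the barrier, counted from the separated molecules, by 7.1 kcal/mol.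

Then comes the second pair. Here the computed value is a 7.2 kcal/mol barrier in electronic energy above the separated molecules at ωB97X-D/def2-SVP//B3LYP-D3(BJ)/def2-SVP in the gas phase, and going from B3LYP-D3(BJ)/def2-SVP to ωB97X-D/def2-SVP//B3LYP-D3(BJ)/def2-SVP, in electronic energy in the gas phase, raises the barrier, counted from the separated molecules, by 4.1 kcal/mol. Its partner gives a 9.5 kcal/mol barrier in electronic energy above the separated molecules at ωB97X-D/6-311+G(d,p)//B3LYP-D3(BJ)/def2-SVP in the gas phase. As for the shift, going from B3LYP-D3(BJ)/def2-SVP to ωB97X-D/6-311+G(d,p)//B3LYP-D3(BJ)/def2-SVP, in electronic energy in the gas phase, raises the barrier, counted from the separated molecules, by 6.4 kcal/mol.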